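Which bonds have to be made and broken in `CC(=O)N[CH2:9][CH2:1][Se@@:3](C)=[O:5]>>CC(=O)N[CH:9]=[CH2:1].C[Se:3][OH:5]`? H9-O5 forms, H9-C9 breaks and C1-Se3 breaks, while C9-C1 rises to a double bond.

The step drawn here, read from left to right, is a selenoxide syn elimination.

What is the molecule on the left? It is an acetamide whose nitrogen carries a two-carbon chain, with C9 on the nitrogen and C1 on Se3. C9 bears H9 and one other hydrogen, and C1 bears two hydrogens. Se3 carries a methyl group and a double bond to O5, and it is drawn as a stereocentre.

What stands on the right? There are two molecules. One is `[CH2:1]=[CH:9]NC(C)=O`, an acetamide whose nitrogen bears a vinyl group made up of C9 and C1, with C1 as the methylene end. The other is `C[Se:3][OH:5]`, in which Se3 bears the methyl group and a single bond to the hydroxyl oxygen O5.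

Electronic energies in the gas phase are used throughout; the geometries come from B3LYP-D3(BJ)/def2-SVP and stay the same at both levels; each reaction energy is taken between the separate, relaxed molecules of the two sides.

For this step the calculation gives a reaction energy of -0.2 kcal/mol at M06-2X/def2-TZVP and of 0.6 kcal/mol at ωB97M-V/def2-TZVP: the reaction energy shifts by +0.8 kcal/mol; so the reaction energy changes sign with the level.

In this class, with 99 steps counted, the shift has a median of +1.0 kcal/mol, eight of ten from +0.6 kcal/mol to +1.4 kcal/mol; among those counted, this step lies inside that span.

For a further step in this class, the estimate of the reaction energy at ωB97M-V/def2-TZVP is the value at M06-2X/def2-TZVP plus 1.0 kcal/mol; the margin is 0.4 kcal/mol, as far as that span reaches from the median; what the margin covers is the shift's spread among the counted steps, not the error of either level.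

Worked on this step, -0.2 kcal/mol plus 1.0 kcal/mol makes 0.8 kcal/mol, against 0.6 kcal/mol at ωB97M-V/def2-TZVP; 0.2 kcal/mol apart, inside the margin.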